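Which bonds change in the step `C=CC[N+:4](=[CH2:5])[O-:8].C[C:7]([N+](=O)[O-])=[CH2:6]>>C=CC[N:4]1[CH2:5][CH2:6][C@:7](C)([N+](=O)[O-])[O:8]1`, and how high is its barrier?

The ring of atoms in which the bonds change, the ring of the reacting atoms at the transition state, has five atoms, N4, C5, C6, C7 and O8, and the transition state is endo. Three of these atoms come from the reactant `C=CC[N+:4](=[CH2:5])[O-:8]`: N4 carries an allyl group and a positive formal charge, C5 is a methylene end joined to N4 by a double bond, and O8 is bonded to N4 and bears a negative formal charge. The other two come from the reactant `[CH2:6]=[C:7](C)[N+](=O)[O-]`: C6 is a methylene end, C7 bears a methyl group and a nitro group, and a double bond joins C6 and C7. Neither reactant contains a ring as drawn.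

The pairing can be read from the product, `C=CC[N:4]1[CH2:5][CH2:6][C@:7](C)([N+](=O)[O-])[O:8]1`: C5 is bonded to C6, the methylene end, and O8 is bonded to C7, the carbon with the methyl and nitro groups. So two bonds form: C5-C6 forms, and O8-C7 forms. C5-N4 drops to a single bond. C6-C7 drops to a single bond. N4-O8 is drawn as a single bond on both sides of the arrow. The product is a ring of five atoms as drawn, running N4, C5, C6, C7, O8, with O8 bonded to N4. The positive charge on N4 and the negative charge on O8 are absent from the product as drawn: N4 is a neutral ring nitrogen with three single bonds, to C5, to O8 and to the allyl group. The methyl and nitro groups remain on C7, which is now bonded to four different groups and is drawn with a defined configuration. The carbon-carbon double bond of the allyl group takes no part and appears unchanged in the product.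

Each number in a solvent rests on single points at the gas-phase geometries, in electronic energy at B3LYP-D3(BJ)/def2-SVP, and is set against the gas phase; the barrier is counted from the complex of the two partners; up to 0.5 kcal/mol counts as about the same. The calculation gives this step a barrier of 9.7 kcal/mol in the gas phase. With the conductor-like model, acetonitrile lowers the barrier by 1.7 kcal/mol; toluene lowers it by 0.8 kcal/mol. With SMD, acetonitrile lowers the barrier by 2.6 kcal/mol; toluene lowers it by 1.4 kcal/mol. For acetonitrile SMD leaves the barrier 0.9 kcal/mol below the conductor-like model's, the larger of the two gaps between the models. By charge is meant the IAO charge. The labelled atoms are N4, C5 and O8 of the reactant with the allyl group and C6 and C7 of the reactant with the nitro group; at them C5-C6 forms, O8-C7 forms, C5-N4 drops to a single bond and C6-C7 drops to a single bond. The labelled atoms bear 0.24 e less charge, whatever its sign, at the transition state than at the reactant end of the path. Of every 100 steps computed alike whose labelled atoms bear over 0.10 e less charge, signs aside, at the transition state, acetonitrile in the conductor-like model lowers the barrier in 31, leaves it about the same in 36 and raises it in 33: this step is one of the 31 with the lower barrier; in SMD acetonitrile lowers this step's barrier.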